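The step is drawn as `[N-:7]=[N+:8]=[O:9].CCC(=O)/[CH:4]=[CH:3]/C>>CCC(=O)[C@@H:4]1[O:9][N:8]=[N:7][C@H:3]1C`. On the alkene, C4 carries a carbonyl group that bears an ethyl group, and C3 carries a methyl group; each of these two atoms also has one hydrogen. In the other molecule, N8 stands in the middle of a three-atom chain, with N7 at one end and O9 at the other.

Which atoms meet? In the product O9 is bonded to C4 and N7 to C3, so two bonds form, O9-C4 and N7-C3, and a ring of five atoms closes. C4-C3 drops to a single bond, and O9-N8 drops to a single bond as well. The step drawn here, read from left to right, is a 1,3-dipolar cycloaddition of nitrous oxide to an alkene.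

What shape does the saddle point have? There the reacting atoms form a ring of five atoms. The carbonyl group on C4 is s-cis: its oxygen stands on the same side of its bond to C4 as the double bond C4-C3.

Where was this structure found? The saddle point and the minima on both sides were optimised at B3LYP-D3(BJ)/def2-SVP, and every other level here is a single point on those geometries. The level is B3LYP-D3(BJ)/def2-SVP in the gas phase, the energies are given in electronic energy and a barrier is counted from the separated molecules, unless something else is named.

How high does the saddle point lie, level by level? For this step, on the geometries optimised at B3LYP-D3(BJ)/def2-SVP, the saddle point's and those of the minima on both sides, the barrier in electronic energy above the separated molecules in the gas phase comes to 23.8 kcal/mol at B3LYP-D3(BJ)/def2-SVP, 27.0 kcal/mol at B3LYP/6-31G(d), 29.0 kcal/mol at B3LYP/def2-SVP, 28.2 kcal/mol at ωB97X-D/def2-SVP and 31.9 kcal/mol at ωB97X-D/def2-TZVP.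

How far apart do the two sides of the reaction lie? The level of the geometry gives a -4.9 kcal/mol reaction energy between the separate, relaxed molecules of the two sides, in electronic energy at B3LYP-D3(BJ)/def2-SVP in the gas phase. The first single point brings a -4.5 kcal/mol reaction energy between the separate, relaxed molecules of the two sides, in electronic energy at B3LYP/6-31G(d)//B3LYP-D3(BJ)/def2-SVP in the gas phase. The second has a -0.1 kcal/mol reaction energy between the separate, relaxed molecules of the two sides, in electronic energy at B3LYP/def2-SVP//B3LYP-D3(BJ)/def2-SVP in the gas phase. Third in the row comes a -9.1 kcal/mol reaction energy between the separate, relaxed molecules of the two sides, in electronic energy at ωB97X-D/def2-SVP//B3LYP-D3(BJ)/def2-SVP in the gas phase. The last single point has a -5.5 kcal/mol reaction energy between the separate, relaxed molecules of the two sides, in electronic energy at ωB97X-D/def2-TZVP//B3LYP-D3(BJ)/def2-SVP in the gas phase.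

What separates each barrier from the one at the level of the geometry, and in which direction? For the first single point, with B3LYP-D3(BJ)/def2-SVP as the reference, B3LYP/6-31G(d)//B3LYP-D3(BJ)/def2-SVP gives a barrier, counted from the separated molecules, that is 3.2 kcal/mol higher, in electronic energy in the gas phase. For the second, with B3LYP-D3(BJ)/def2-SVP as the reference, B3LYP/def2-SVP//B3LYP-D3(BJ)/def2-SVP gives a barrier, counted from the separated molecules, that is 5.2 kcal/mol higher, in electronic energy in the gas phase. Third in the row, with B3LYP-D3(BJ)/def2-SVP as the reference, ωB97X-D/def2-SVP//B3LYP-D3(BJ)/def2-SVP gives a barrier, counted from the separated molecules, that is 4.4 kcal/mol higher, in electronic energy in the gas phase. And for the last, with B3LYP-D3(BJ)/def2-SVP as the reference, ωB97X-D/def2-TZVP//B3LYP-D3(BJ)/def2-SVP gives a barrier, counted from the separated molecules, that is 8.1 kcal/mol higher, in electronic energy in the gas phase.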